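A methyl group and a tert-butyl group are the substituents that the drawing places next to the reacting atoms: `C[CH:3]=[C:2]=O.CC(C)(C)[CH:9]=[C:8]=O>>CC(C)(C)[C@H:9]1[C:2](=O)[C@H:3](C)[C:8]1=O`.

The step drawn here, read from left to right, is a [2+2] cycloaddition of two ketenes to a cyclobutane-1,3-dione.

What does the smaller molecule bring? It is a chain of carbon, carbon and oxygen joined by two consecutive double bonds. C3 stands at the carbon end of that chain and bears the methyl group and one hydrogen. C2 stands in the middle, double-bonded to C3 on one side and to oxygen on the other, and it bears no hydrogen and no carbon substituent.

What does the other molecule bring? Its chain is built in the same way. C9 bears the tert-butyl group and one hydrogen, and C8 is double-bonded to C9 and to oxygen, with no further substituent.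

Which bonds form? There are two, and each joins one molecule to the other. C3-C8 forms between the methyl-bearing carbon and the oxygen-bearing carbon of the partner. C2-C9 forms between the oxygen-bearing carbon of the methyl compound and the carbon that bears the tert-butyl group.

What happens to the double bonds? C3-C2 drops to a single bond, and C9-C8 drops to a single bond. Both carbon-oxygen double bonds are drawn on each side of the arrow, and no bond breaks as drawn.

What is new in the product `CC(C)(C)[C@H:9]1[C:2](=O)[C@H:3](C)[C:8]1=O`? It holds a four-membered ring of carbon atoms, in which C2 and C8 are carbonyl carbons facing each other across the ring. C3 keeps its methyl group and hydrogen, C9 keeps its tert-butyl group and hydrogen, and each of these two atoms is now a stereocentre bonded to both carbonyl carbons.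

B3LYP-D3(BJ)/def2-SVP for energies, geometries and harmonic frequencies alike, ideal gases at 298.15 K and 1 atm each; in this class two molecules meet at the saddle point, and barriers count from the separated molecules.

A Gibbs free energy of activation adds to the electronic barrier the changes in zero-point energy, thermal enthalpy and, times minus the temperature, entropy.

This reaction's barrier: 14.6 kcal/mol in electronic energy, 29.1 kcal/mol in free energy; the correction is +14.5 kcal/mol.

Two molecules become one unit at the saddle point, so free motion turns into vibration: the entropy term alone comes to +13.6 kcal/mol.

99 reactions of the class are counted: their median correction is +13.8 kcal/mol, and four of five run from +12.9 kcal/mol to +14.7 kcal/mol; here it lies inside that range.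

For a further reaction of the class: its electronic barrier plus 13.8 kcal/mol, margin 0.9 kcal/mol: enough in at least four of five counted reactions.

14.6 kcal/mol plus 13.8 kcal/mol makes 28.4 kcal/mol; computed: 29.1 kcal/mol; the gap, 0.7 kcal/mol, lies inside the margin.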